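`CC(=O)[N-:5]/[N+:7](C)=[N:2]/C.C[Se][CH:1]=[CH2:6]>>C[Se][C@@H:1]1[N:2](C)[N:7](C)[N:5](C(C)=O)[CH2:6]1`

`C/[N:2]=[N+:7](\C)[N-:5]C(=O)C(F)(F)F.C[Se][CH:1]=[CH2:6]>>C[Se][C@@H:1]1[N:2](C)[N:7](C)[N:5](C(=O)C(F)(F)F)[CH2:6]1`

One class holds both reactions shown: taken from left to right as drawn, either one is a 1,3-dipolar cycloaddition of an azimine to an alkene.

The two structures differ in one group, the one on N5: an acetyl group in the acetyl member and a trifluoroacetyl group in the trifluoroacetyl member, with three fluorine atoms in the place of the three hydrogens of the acetyl group's methyl end. Each left-hand side holds two molecules. One is the azimine, a chain of three nitrogens: N5, formally negative, carries the acyl group; N7, formally positive, carries a methyl group; and N2, joined to N7 by a double bond, carries a methyl group as well. The other is the alkene with its double bond C1-C6, where C1 carries the methylseleno group and C6 is a methylene end. Each right-hand side holds one molecule with no formal charges, built on a ring of five atoms: C1, N2, N7, N5 and C6. In both reactions two bonds form, N2-C1 and N5-C6, while N2-N7 drops to a single bond and C1-C6 drops to a single bond. No pair of atoms bonded on the left-hand side is parted on the right-hand side. On each side the changed group sits on N5, an atom whose bonds change, and is attached there through its carbonyl carbon. The atoms that differ between the members lie further off, on the carbon beyond that carbonyl carbon.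

The reaction energies compared are electronic ones, for the gas phase; reactants and products keep the structures optimised at B3LYP-D3(BJ)/def2-SVP, at whichever level their energy is computed; both reaction energies are defined alike: the difference between the separate, relaxed molecules of the two sides, with the left-hand side subtracted; lower means further towards the negative; at 1.0 kcal/mol or less apart, two reaction energies are too close to call.

The acetyl member has a reaction energy of -47.7 kcal/mol at M06-2X/def2-TZVP, the trifluoroacetyl member one of -42.6 kcal/mol: the acetyl member is lower in reaction energy by 5.1 kcal/mol.

The reaction energies at ωB97M-V/def2-TZVP are -50.2 kcal/mol (the acetyl member) and -45.0 kcal/mol (the trifluoroacetyl member); the two differ by 5.2 kcal/mol, with the acetyl member the lower.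

Run the trifluoroacetyl member's reaction forwards and the acetyl member's backwards, on paper: the energy of that exchange is the trifluoroacetyl member's reaction energy less the acetyl member's.

Putting ωB97M-V/def2-TZVP in place of M06-2X/def2-TZVP shifts the acetyl member's reaction energy by -2.5 kcal/mol and the trifluoroacetyl member's by -2.4 kcal/mol: the difference goes from +5.1 kcal/mol to +5.2 kcal/mol, a change of 0.1 kcal/mol.

For this class the count runs over 300 pairs, which draw on 222 reactions: a pair's difference changes by a median of 0.4 kcal/mol, against 2.0 kcal/mol for a reaction energy alone, both as sizes; in eight pairs out of ten the change is 0.7 kcal/mol or less; of 226 pairs with a lower member at M06-2X/def2-TZVP, that member is still the lower at ωB97M-V/def2-TZVP in 219, the other one in none, and the call is too close in 7; the pairs counted for the class include this pair.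

If a pair is a new one of this class, take the difference at ωB97M-V/def2-TZVP to be its value at M06-2X/def2-TZVP: within 0.7 kcal/mol of that value eight times out of ten; the ranking is kept in 219 of 226 ranked pairs; single reaction energies are shifted at least twice as much, 2.0 kcal/mol against 0.4 kcal/mol in the median; the 0.7 kcal/mol reflects how the differences scatter, not how accurate either level is.

This pair's own difference changes by 0.1 kcal/mol between the two settings, within the rule's 0.7 kcal/mol; at M06-2X/def2-TZVP as at ωB97M-V/def2-TZVP, the lower reaction energy belongs to the acetyl member.

How often such an estimate holds was counted on some computed cases of the class; for further cases it may hold less often.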